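Read as drawn, the step `N#CC[C:2](CC#N)=[O+:7][O-:9]>>N#CC[C:2]1(CC#N)[O:7][O:9]1` has two cyanomethyl groups on the reacting carbon C2, each a methylene carbon carrying a cyano group. The step drawn here, read from left to right, is a closure of a carbonyl oxide to a dioxirane. On the left stands `N#CC[C:2](CC#N)=[O+:7][O-:9]`, a neutral molecule with an open three-atom unit: C2 is double-bonded to O7, O7 bears a formal positive charge, and the terminal O9 bears a formal negative charge. On the right stands `N#CC[C:2]1(CC#N)[O:7][O:9]1`, a three-membered ring of C2, O7 and O9, and neither oxygen bears a formal charge there. The drawing removes no bond outright between these atoms. One new bond appears on the product side: C2-O9 forms and closes the ring. Between the same carbon and its other oxygen, the drawn double bond gives way: C2-O7 drops to a single bond. Both reaction energies are taken between the reactant and the product, each at its lowest located minimum, the reactant side's energy being taken off the product side's; the class is one in which one molecule becomes another; the level is B3LYP-D3(BJ)/def2-SVP in the gas phase, for geometries and harmonic frequencies too. The electronic reaction energy of this step, -22.7 kcal/mol, becomes -22.1 kcal/mol with zero-point energy: the correction amounts to +0.6 kcal/mol. The correction is a change in zero-point energy, the energy that every vibration keeps even at absolute zero: no molecule is gained or lost here, so the correction reflects stiffer or softer vibrations, not more or fewer of them. For the 17,607 computed steps of whatever class in which one molecule becomes another, the largest with 26 non-hydrogen atoms, the median of the corrections is 0.0 kcal/mol and four in five fall between -0.9 kcal/mol and +1.9 kcal/mol; for a step whose class is not counted, that gives the rule by the count of molecules: the electronic reaction energy as it stands, margin 1.9 kcal/mol. For the 32 steps counted in this class alone the correction has a median of +0.6 kcal/mol and spans +0.3 kcal/mol to +0.8 kcal/mol in four cases of five; the step told here stands inside that range. The reaction energy with zero-point energy of a further step of this class is estimated as its electronic reaction energy plus 0.6 kcal/mol, the margin being 0.3 kcal/mol, and at least four in five of the counted corrections lie that near the median; neither margin says how accurate a reaction energy is at this level: each measures the spread of the correction. Worked on this step, the rule by the count of molecules keeps -22.7 kcal/mol; the calculation has -22.1 kcal/mol; the two lie 0.6 kcal/mol apart, inside the count's margin of 1.9 kcal/mol. The class's rule on this step: -22.7 kcal/mol plus 0.6 kcal/mol gives -22.1 kcal/mol, which is the computed value to the tenth; on this step the class's rule is the closer of the two.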